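`C[c:9]1nc[cH:2][n:3][n:8]1.CC(C)[C:1]#[CH:6]`

Let us start with the two molecules on the board. The six-membered ring carries a methyl group on C9, and C9 is bonded to N8 and to the unlabelled ring nitrogen. C2 bears a hydrogen and is bonded to N3, and N3 is bonded to N8. The alkyne carries an isopropyl group on C1 and a hydrogen on C6. We write the step out: `C[c:9]1nc[cH:2][n:3][n:8]1.CC(C)[C:1]#[CH:6]>>CC(C)[c:1]1[c:9](C)nc[cH:2][cH:6]1.[N:3]#[N:8]`. Two bonds form, C9-C1 and C2-C6, and two break, C9-N8 and N3-C2. The isopropyl-bearing carbon therefore ends up bonded to the methyl-bearing carbon, and N3 and N8 depart as dinitrogen.

As drawn, from left to right, this step is a Diels-Alder reaction of a triazine or pyridazine with an alkyne in which dinitrogen leaves in the same kinetic step. From the saddle point the path followed at this level leads down to the aromatic ring and dinitrogen and passes the bicyclic adduct's geometry without stopping at a minimum.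

Two questions stay open for us. How high is the saddle point, and how far does that number depend on the level we ask? The saddle point and the minima on both sides were optimised at B3LYP-D3(BJ)/def2-SVP, and each other level we take is a single point on those geometries. For the numbers that come now, the level here is B3LYP-D3(BJ)/def2-SVP in the gas phase and the kind of energy electronic energy, save where another is named; a barrier is measured from the separated molecules. The calculation gives a 20.8 kcal/mol barrier above the separated molecules, in electronic energy at B3LYP-D3(BJ)/def2-SVP in the gas phase. For the whole step we have a reaction energy of -95.3 kcal/mol between the separate, relaxed molecules of the two sides, in electronic energy at B3LYP-D3(BJ)/def2-SVP in the gas phase.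

Now we go through the other levels by name, and we begin with B3LYP/6-31G(d). The saddle point lies at a 29.6 kcal/mol barrier above the separated molecules, in electronic energy at B3LYP/6-31G(d)//B3LYP-D3(BJ)/def2-SVP in the gas phase. The two sides of the step stand at a reaction energy of -90.7 kcal/mol between the separate, relaxed molecules of the two sides, in electronic energy at B3LYP/6-31G(d)//B3LYP-D3(BJ)/def2-SVP in the gas phase. What is the shift? In electronic energy in the gas phase, the change from B3LYP-D3(BJ)/def2-SVP to B3LYP/6-31G(d)//B3LYP-D3(BJ)/def2-SVP raises the barrier, counted from the separated molecules, by 8.8 kcal/mol.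

We turn to M06-2X/6-31G(d). Here the step carries a 21.7 kcal/mol barrier above the separated molecules, in electronic energy at M06-2X/6-31G(d)//B3LYP-D3(BJ)/def2-SVP in the gas phase. Its two sides stand at a reaction energy of -97.4 kcal/mol between the separate, relaxed molecules of the two sides, in electronic energy at M06-2X/6-31G(d)//B3LYP-D3(BJ)/def2-SVP in the gas phase. And the shift this time? In electronic energy in the gas phase, the change from B3LYP-D3(BJ)/def2-SVP to M06-2X/6-31G(d)//B3LYP-D3(BJ)/def2-SVP moves the barrier, counted from the separated molecules, by 0.9 kcal/mol, which counts as about the same.

Then comes M06-2X/def2-TZVP. We write down a 25.1 kcal/mol barrier above the separated molecules, in electronic energy at M06-2X/def2-TZVP//B3LYP-D3(BJ)/def2-SVP in the gas phase. Beside it goes a reaction energy of -95.9 kcal/mol between the separate, relaxed molecules of the two sides, in electronic energy at M06-2X/def2-TZVP//B3LYP-D3(BJ)/def2-SVP in the gas phase. How large is this shift? In electronic energy in the gas phase, the change from B3LYP-D3(BJ)/def2-SVP to M06-2X/def2-TZVP//B3LYP-D3(BJ)/def2-SVP raises the barrier, counted from the separated molecules, by 4.3 kcal/mol.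

Two levels remain, and ωB97X-D/def2-SVP is the next on the board. The saddle point now lies at a 24.1 kcal/mol barrier above the separated molecules, in electronic energy at ωB97X-D/def2-SVP//B3LYP-D3(BJ)/def2-SVP in the gas phase. For the two sides we note a reaction energy of -97.6 kcal/mol between the separate, relaxed molecules of the two sides, in electronic energy at ωB97X-D/def2-SVP//B3LYP-D3(BJ)/def2-SVP in the gas phase. What does the comparison with the geometry's own level give? In electronic energy in the gas phase, the change from B3LYP-D3(BJ)/def2-SVP to ωB97X-D/def2-SVP//B3LYP-D3(BJ)/def2-SVP raises the barrier, counted from the separated molecules, by 3.3 kcal/mol.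

We finish with ωB97X-D/def2-TZVP. The step has a 27.1 kcal/mol barrier above the separated molecules, in electronic energy at ωB97X-D/def2-TZVP//B3LYP-D3(BJ)/def2-SVP in the gas phase. Its two sides come to a reaction energy of -96.6 kcal/mol between the separate, relaxed molecules of the two sides, in electronic energy at ωB97X-D/def2-TZVP//B3LYP-D3(BJ)/def2-SVP in the gas phase. One shift is left to write down. In electronic energy in the gas phase, the change from B3LYP-D3(BJ)/def2-SVP to ωB97X-D/def2-TZVP//B3LYP-D3(BJ)/def2-SVP raises the barrier, counted from the separated molecules, by 6.3 kcal/mol.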